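The ethoxycarbonyl member: `C=C/[CH:5]=[CH:2]\[CH:6]=[CH:1]/[CH2:3]C(=O)OCC>>C=C[CH2:5]/[CH:2]=[CH:6]\[CH:1]=[CH:3]\C(=O)OCC`. The trifluoromethyl member: `C=C/[CH:5]=[CH:2]\[CH:6]=[CH:1]/[CH2:3]C(F)(F)F>>C=C[CH2:5]/[CH:2]=[CH:6]\[CH:1]=[CH:3]\C(F)(F)F`. As drawn, from left to right, either reaction is a [1,5]-sigmatropic hydrogen shift.

The two structures differ at one spot: the ethoxycarbonyl member has an ethoxycarbonyl group on C3, and the trifluoromethyl member has a trifluoromethyl group there. The rest of the chain is the same in both. Each starting material is an open chain of seven carbons with three double bonds in a row: a vinyl group at one end, then C2-C5 and C1-C6 as double bonds, then C3, a saturated carbon carrying two hydrogens and the varied group. One of those hydrogens, H3, is the one that moves. In both members H3-C3 breaks and H3-C5 forms, taking the hydrogen from C3 to C5. The double bonds shift with it: C3-C1 rises to a double bond and C6-C2 rises to a double bond, while C1-C6 drops to a single bond and C2-C5 drops to a single bond. The varied group sits directly on a reacting atom, the carbon that loses H3, and it stays bonded to C3. Each product is again an open chain with three double bonds. C5 now carries two hydrogens, one of them the former H3, between the vinyl group and a run of two double bonds, and that run ends at C3, which keeps the varied group.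

The zero of both barriers is the reactant at its lowest located minimum; two barriers that lie 1.0 kcal/mol or less apart count as too close to call; the geometries come from B3LYP-D3(BJ)/def2-SVP for both kinds of energy, the harmonic frequencies from the same level; every barrier below is computed at B3LYP-D3(BJ)/def2-SVP in the gas phase; a free energy here means 298.15 K and an ideal gas at 1 atm for every molecule. The ethoxycarbonyl member's barrier stands at 36.4 kcal/mol and the trifluoromethyl member's at 40.3 kcal/mol in electronic energy; the ethoxycarbonyl member's is the lower by 3.9 kcal/mol. In free energy, the ethoxycarbonyl member has a barrier of 34.5 kcal/mol and the trifluoromethyl member one of 38.2 kcal/mol: the two lie 3.7 kcal/mol apart, and the ethoxycarbonyl member has the lower barrier. The change from electronic energy to free energy moves the ethoxycarbonyl member's barrier by -1.9 kcal/mol and the trifluoromethyl member's by -2.1 kcal/mol; taken as the trifluoromethyl member's barrier less the ethoxycarbonyl member's, the gap is +3.9 kcal/mol in electronic energy and +3.7 kcal/mol in free energy, a move of 0.2 kcal/mol. Across 146 counted pairs of 105 reactions in this class, a single barrier moves by a median of 1.7 kcal/mol, the gap of a pair by a median of 0.3 kcal/mol, signs left aside; eight of ten gaps keep within 0.8 kcal/mol; where the gap is called in electronic energy, in 58 pairs, the order holds in free energy in 53, turns in none and is too close to call in 5; the count holds this pair too. With a further pair of the class in view, take the gap in electronic energy as the estimate of the gap in free energy, usually to within 0.8 kcal/mol; against a gap's 0.3 kcal/mol, a barrier's own median move is 1.7 kcal/mol: twice as much or more; these numbers leave aside how near the harmonic treatment comes to the truth. The gap of this pair moves by 0.2 kcal/mol, which lies within the 0.8 kcal/mol of eight in ten; the ethoxycarbonyl member has the lower barrier in electronic energy and in free energy alike: the order holds.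

How often such an estimate holds was counted on some computed cases of the class; for further cases it may hold less often.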